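Start at the reactant end of the path, before any bond has started to change, with `C[Si:8](C)(C)[CH2:5][C:6](c1ccc(Cl)cc1)=[O:9]`. The other end of the path is `C[Si:8](C)(C)[O:9][C:6](c1ccc(Cl)cc1)=[CH2:5]`. The step drawn here, read from left to right, is a 1,3-shift of a silyl group from carbon to oxygen.

Notes to self, reading the reactant atom by atom. Si8 carries three methyl groups, and its fourth bond goes to C5, so this is a trimethylsilyl group sitting on carbon. C5 is a methylene carbon: two hydrogens, one bond to Si8, one bond to C6. C6 is the ketone carbon, double-bonded to O9 and bearing the aryl group. That aryl group is a benzene ring of six carbons, with a chlorine on the ring carbon opposite the one attached to C6. O9 is terminal here, with C6 as its one neighbour.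

Now the product, same walk. O9 has two neighbours, C6 and Si8, so the trimethylsilyl group now sits on oxygen. C6 still bears the aryl group, with a single bond to O9 and a double bond to C5. C5 is a terminal methylene, still with its two hydrogens, and C6 is its one neighbour. This molecule is a silyl enol ether.

Four bonds change between the two ends. Si8-O9 forms. Si8-C5 breaks. C5-C6 rises to a double bond. C6-O9 drops to a single bond. Silicon swaps one partner for another, and the carbon-carbon-oxygen unit swaps the place of its double bond.

Everything else is carried through unchanged: the three methyl groups, the two hydrogens on the methylene carbon, the whole aryl group with its chlorine. Both ends are neutral, with no formal charges, and they are isomers of one another: one molecule in, one molecule out, no partner involved. The reacting atoms are Si8, C5, C6 and O9, and what they bear as drawn is three methyl groups on Si8, two hydrogens on C5 and the chlorine-bearing aryl group on C6.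

Counted from the minimum at the reactant end of the path, the energies are electronic, at B3LYP-D3(BJ)/def2-SVP in the gas phase; how far a bond has come is measured by the share made of its change in Wiberg bond order from end to end of the path. This step's barrier is 33.7 kcal/mol and its reaction energy -6.5 kcal/mol. The saddle point in numbers: Si8-O9 1.98 Å (bond order 0.40) and Si8-C5 2.30 Å (bond order 0.36). 55%: so far, on the mean, the two forming and breaking bonds have come at the saddle point; over 56 steps of the class, computed alike, the median is 54%, and the middle eight tenths run from 52% to 55%: this step lies at the upper edge of that span, within a point of its end. Cut in two at their median reaction energy, -7.7 kcal/mol, these steps stand so: the more downhill half has its saddle points at a median of 54%, the other half at 54%: within a point of each other: in this class the two halves do not part; this step is of the less downhill half. Its class beside two others computed alike, in the order of their median reaction energies; each gives that median and the median of how far the bonds have come at the saddle points: a 1,3-dipolar cycloaddition of a sulfine (a thiocarbonyl oxide) to an alkyne, 524 steps: -57.1 kcal/mol, 30%; this step's class, 56 steps: -7.7 kcal/mol, 54%; a loss of carbon monoxide from a pyrrole-2,3-dione to an imidoylketene, 128 steps: +37.8 kcal/mol, 74%. On a next step of this step's class allow for 2 points to either side of the class's median: eight of ten or more of its steps lie within that. At the more reliable ωB97M-V/def2-TZVP the median reaction energy for the 1,3-dipolar cycloaddition of a sulfine to an alkyne would be about -49 kcal/mol in place of -57.1 kcal/mol. At ωB97M-V/def2-TZVP the median reaction energy for the loss of carbon monoxide from a pyrrole-2,3-dione to an imidoylketene would be about +29 kcal/mol in place of +37.8 kcal/mol.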